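What bonds have to be made and broken in `C1CC([C:3]([CH:6]=[C:4]=[O:8])=[O:7])C1.C[C:1]#[C:9]C>>C[c:1]1[o:7][c:3](C2CCC2)[cH:6][c:4](=[O:8])[c:9]1C`?

As drawn, from left to right, this step is a [4+2] cycloaddition of an alpha-oxoketene with an alkyne to a 4H-pyran-4-one.

Two bonds have to form, O7-C1 and C4-C9, and no bond breaks outright. The ketene `[O:8]=[C:4]=[CH:6][C:3](=[O:7])C1CCC1` has a ketone carbon, C3, that bears O7 and a cyclobutyl ring. C3 is joined to C6, which bears one hydrogen, and C6 is joined to the ketene carbon C4, which bears O8. The alkyne `C[C:1]#[C:9]C` has the triple bond C1-C9, with one methyl group on C1 and one on C9. O7-C3 drops to a single bond, C3-C6 rises to a double bond, and C6-C4 drops to a single bond. C1-C9 drops from a triple bond to a double bond. The product `C[c:1]1[o:7][c:3](C2CCC2)[cH:6][c:4](=[O:8])[c:9]1C` is a six-membered ring of O7, C1, C9, C4, C6 and C3, with O8 as the carbonyl oxygen on C4.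

Every barrier is taken from the separated molecules; barriers are told in electronic energy, at B3LYP-D3(BJ)/def2-SVP; every structure stays as optimised in the gas phase; a solvent model changes the energy alone. The barrier of this step is 13.5 kcal/mol in the gas phase, 14.7 kcal/mol in a conductor-like polarizable continuum model of toluene, and the shift is +1.2 kcal/mol. With 277 steps of this class counted, the barrier shifts by a median of +1.4 kcal/mol, in eight of ten steps by +0.8 kcal/mol to +1.8 kcal/mol; this step belongs to those counted and lies within that span. Where a further step of this class comes in, the barrier in the gas phase plus 1.4 kcal/mol serves as the estimate of the one in the conductor-like model of toluene, in most cases within 0.6 kcal/mol, the span's greatest distance from the median; the margin takes up the spread of the shift: how near a continuum model comes to a real solvent is another matter. On the present step 13.5 kcal/mol plus 1.4 kcal/mol comes out at 14.9 kcal/mol; the calculation in the conductor-like model of toluene gives 14.7 kcal/mol; the gap, 0.2 kcal/mol, lies inside the margin; had nothing been added, 1.2 kcal/mol would lie between the two.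

How often such an estimate holds was counted on some computed cases of the class; for further cases it may hold less often.

This step's gas-phase barrier is better taken from ωB97M-V/def2-TZVP, which on the same geometries gives 21.2 kcal/mol.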